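A: In `CCOC(=O)[C:9]1=[C:8](C#N)[C@H:4]2O[C@@H:2]1[CH:3]=[CH:7]2`, C9 carries the ester group, C8 carries the cyano group, and a double bond joins the two.

B: And next to them?

A: C9 is bonded to C2, and C8 is bonded to C4. The bridging oxygen links C2 and C4. On the other side, C3 and C7 link them through a second double bond, so the six carbons form one ring.

B: Then what does the step do to that ring?

A: The step as drawn is `CCOC(=O)[C:9]1=[C:8](C#N)[C@H:4]2O[C@@H:2]1[CH:3]=[CH:7]2>>CCOC(=O)[C:9]#[C:8]C#N.o1[cH:4][cH:7][cH:3][cH:2]1`. C4-C8 breaks and C2-C9 breaks. Both are single bonds as drawn, and each joins a carbon beside the oxygen to a carbon of the substituted double bond.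

A: The step drawn here, read from left to right, is a retro-Diels-Alder loss of an alkyne from a 7-oxanorbornadiene to a furan.

B: Where do the groups and the second double bond end up?

A: The ester and cyano groups stay on C9 and C8, which share a triple bond in `CCOC(=O)C#CC#N`. The oxygen stays with C2, C3, C7 and C4 in the five-membered ring of `o1[cH:4][cH:7][cH:3][cH:2]1`. C4-C7 rises to a double bond, C3-C2 rises to a double bond, and C7-C3 drops to a single bond.

B: At which level was the saddle point found?

A: The saddle point and the minima on both sides were optimised at B3LYP-D3(BJ)/def2-SVP. Every other level is a single point on those structures.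

B: So the questions are open. What does each change of level do to the barrier, how high is the barrier at each level, and what is the reaction energy at each?

A: On the energies: what follows is electronic energy at B3LYP-D3(BJ)/def2-SVP in the gas phase wherever nothing else is named, with each barrier counted from the reactant at its lowest located minimum.

B: Start with B3LYP/6-31G(d).

A: From B3LYP-D3(BJ)/def2-SVP to B3LYP/6-31G(d)//B3LYP-D3(BJ)/def2-SVP the barrier, counted from the reactant at its lowest located minimum, moves by 0.5 kcal/mol, which counts as about the same; both barriers are in electronic energy in the gas phase.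

B: And B3LYP-D3(BJ)/6-31G(d)?

A: From B3LYP-D3(BJ)/def2-SVP to B3LYP-D3(BJ)/6-31G(d)//B3LYP-D3(BJ)/def2-SVP the barrier, counted from the reactant at its lowest located minimum, rises by 1.1 kcal/mol; both barriers are in electronic energy in the gas phase.

B: Those are the shifts. How high are the barriers themselves, level by level?

A: Keeping the structures of the saddle point and of the minima on both sides as B3LYP-D3(BJ)/def2-SVP gave them, the barrier in electronic energy above the reactant at its lowest located minimum in the gas phase is 30.9 kcal/mol at B3LYP-D3(BJ)/def2-SVP, 31.4 kcal/mol at B3LYP/6-31G(d), 32.0 kcal/mol at B3LYP-D3(BJ)/6-31G(d) and 29.9 kcal/mol at B3LYP-D3(BJ)/def2-TZVP.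

B: Now the reaction energies, in the same order of levels. What do the two sides come to?

A: The step opens with a reaction energy in electronic energy between the separate, relaxed molecules of the two sides at B3LYP-D3(BJ)/def2-SVP in the gas phase that comes to 19.7 kcal/mol. Next stands a reaction energy in electronic energy between the separate, relaxed molecules of the two sides at B3LYP/6-31G(d)//B3LYP-D3(BJ)/def2-SVP in the gas phase that comes to 14.2 kcal/mol. Then comes a reaction energy in electronic energy between the separate, relaxed molecules of the two sides at B3LYP-D3(BJ)/6-31G(d)//B3LYP-D3(BJ)/def2-SVP in the gas phase that comes to 22.5 kcal/mol. The list closes with a reaction energy in electronic energy between the separate, relaxed molecules of the two sides at B3LYP-D3(BJ)/def2-TZVP//B3LYP-D3(BJ)/def2-SVP in the gas phase that comes to 15.9 kcal/mol. Outside that comparison, ωB97M-V/def2-TZVP, which benchmarks usually find more accurate, gives this step a barrier of 40.1 kcal/mol and a reaction energy of +24.3 kcal/mol on the same geometries.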